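All the forecaster had to go on was the drawing: the structures, the bonds that change and the question asked, with no number from the calculation. A chemist reading the same page starts from the reaction as drawn, `CS/[CH:9]=[CH:5]/[CH:6]=[CH2:1].Fc1cc(F)cc([CH:3]=[O:4])c1>>CS[C@@H:9]1[CH:5]=[CH:6][CH2:1][O:4][C@@H:3]1c1cc(F)cc(F)c1`. As drawn, from left to right, this step is a hetero-Diels-Alder reaction of a diene with a heterodienophile. Partner A is `[CH2:1]=[CH:6]/[CH:5]=[CH:9]/SC`, which bears C1, C5, C6 and C9, and partner B is `[O:4]=[CH:3]c1cc(F)cc(F)c1`, which bears C3 and O4.

Look at what the drawing says. The methylthio group stands on C9, C1 is the methylene end of the chain, and C3 is the aldehyde carbon that carries the ring with its two fluorines. Two bonds form, C9-C3 and C1-O4, and a ring of six atoms closes. The remaining bonds shift as well. C5-C6 rises to a double bond. C9-C5 drops to a single bond, C6-C1 drops to a single bond, and C3-O4 drops to a single bond.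

The forecaster reasoned that the methylthio group would act as a strong donor. It also reasoned that the oxygen and the fluorines would make C3 electrophilic. The forecaster mistook C9 for the diene's nucleophilic end, which with a donor on C9 is the far carbon C1, and so concluded that donor and acceptor would meet at C9 and C3. It expected C9-C3 to be well advanced at the transition state. It expected C1-O4 to stay stretched, out at the remote end of the diene. The forecaster argued that an aldehyde would be a sluggish partner without a Lewis acid, and that the methylthio donor would make up for this only in part. It expected the entropy lost in joining two molecules to add a large penalty to the electronic barrier. The forecaster reasoned that one advanced bond and one lagging bond would leave overall progress intermediate. It concluded that the transition state would be central.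

Now the calculation, beginning with the geometry of the saddle point. The optimised structure has C9-C3 at 2.32 Å at the transition state. The forecast of 2.05 Å for C9-C3 was 0.27 Å too short. The oxygen end of the new ring comes in with C1-O4 at 1.79 Å. The forecast of 2.60 Å for C1-O4 was 0.81 Å too long. The finished ring has C9-C3 at 1.57 Å at the product end of the path and C1-O4 at 1.42 Å.

There is a second way to read a saddle point. The bond orders are of Wiberg's kind, in the IAO basis and the charges are IAO charges, at B3LYP-D3(BJ)/def2-SVP. The two new bonds stand at a bond order of 0.32 for C9-C3 at the transition state and a bond order of 0.53 for C1-O4. Along the old chain the structure carries a bond order of 1.39 for C9-C5, a bond order of 1.46 for C5-C6 and a bond order of 1.32 for C6-C1, and the carbonyl has a bond order of 1.37 for C3-O4. At the transition state, C9-C3 is less advanced than C1-O4. C9-C3 has covered 33% of the way to its product bond order at the transition state, and C1-O4 has covered 55% of the way to its product bond order. The path runs in one stage. The two forming bonds have made 44% of their change in bond order on average at the transition state. The blind forecast that the transition state would be central holds: the saddle point is central.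

That leaves the question any chemist planning this step asks: what does it cost? Unless something else is named, barriers are counted from the separated molecules and given in free energy (low modes after Grimme, 1 M), in the gas phase, at ωB97M-V/def2-TZVP//B3LYP-D3(BJ)/def2-SVP. On the frontier orbitals, the gap from the HOMO of partner A to the LUMO of partner B at B3LYP-D3(BJ)/def2-SVP, 3.2 eV, is smaller than the gap from the HOMO of partner B to the LUMO of partner A at B3LYP-D3(BJ)/def2-SVP, 6.6 eV. Bending each partner into its saddle-point shape takes energy, and the electronic distortion energy of partner B at B3LYP-D3(BJ)/def2-SVP in the gas phase, 9.4 kcal/mol, is smaller than that of partner A, 24.4 kcal/mol. The 24.4 kcal/mol of electronic energy to distort partner A, the 9.4 kcal/mol of electronic energy to distort partner B and the electronic interaction energy of -17.6 kcal/mol between them add up to the barrier of 16.2 kcal/mol in electronic energy above the separated molecules at B3LYP-D3(BJ)/def2-SVP in the gas phase. For the step as a whole, the calculation gives a -4.2 kcal/mol reaction energy at ωB97M-V/def2-TZVP//B3LYP-D3(BJ)/def2-SVP in the gas phase, in free energy (low modes after Grimme, 1 M), between the separate, relaxed molecules of the two sides. The climb to the saddle point comes out as a 38.9 kcal/mol barrier at ωB97M-V/def2-TZVP//B3LYP-D3(BJ)/def2-SVP in the gas phase, in free energy (low modes after Grimme, 1 M), above the separated molecules. The blind forecast of 31.0 kcal/mol for the barrier in free energy (low modes after Grimme, 1 M) above the separated molecules at ωB97M-V/def2-TZVP//B3LYP-D3(BJ)/def2-SVP in the gas phase was 7.9 kcal/mol too low.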